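On seeing `O=C(C(F)(F)F)[C@H:3]1[CH:7]=[CH:1][CH2:4][S:5]1(=O)=O`, the forecaster thought of a cheletropic loss of sulfur dioxide from the five-membered ring. It reasoned that the two carbon-sulfur bonds would break in one event, and that the four ring carbons would be left as a conjugated diene. The drawn structures say this much: C3-S5 breaks and C4-S5 breaks, C3-C7 rises to a double bond, C1-C4 rises to a double bond, and C7-C1 drops to a single bond. The products are `[CH2:4]=[CH:1]/[CH:7]=[CH:3]\C(=O)C(F)(F)F` and `O=S=O`. C3 bears the trifluoroacetyl group, while C4 is a plain methylene carbon.

The forecaster argued that the two breaking bonds should differ. It reasoned that the carbonyl group next to C3 could take up whatever radical or anionic character develops on that carbon. The bond from C3 to sulfur was therefore expected to loosen further, and the forecaster expected the methylene end to keep a tighter hold on sulfur at the saddle point. On the barrier, the forecaster reasoned that an extrusion of this kind would need heat. It thought that the conjugation gained in the diene and the support given to C3 by the trifluoroacetyl group should moderate the cost. The forecaster pictured both carbon-sulfur bonds as clearly stretched, with a diene that would still be short of planar and a sulfur dioxide that would still be engaged with the carbons. From this the forecaster concluded that the transition state should lie midway along the path.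

The geometry comes first. The optimised ring starts with C3-S5 at 1.89 Å at the reactant end of the path and C4-S5 at 1.84 Å. The saddle point, with the trifluoroacetyl carbonyl group s-cis to the forming C3-C7 double bond, carries a single imaginary frequency of 304i cm-1, and the path has a single stage. On the substituted side it has C3-S5 at 2.49 Å at the transition state. The forecast of 2.45 Å for C3-S5 came out 0.04 Å too short, which counts as a hit. At the methylene end the same structure shows C4-S5 at 2.22 Å. For this second distance, the forecast of 2.25 Å for C4-S5 came out 0.03 Å too long, which counts as a hit.

Lengths alone leave open how much bonding remains, and a convention is needed for that: the bond orders are of Wiberg's kind, in the IAO basis and the charges are IAO charges, at B3LYP-D3(BJ)/def2-SVP. The analysis assigns a C3-S5 bond order of 0.23 at the transition state and a C4-S5 bond order of 0.41. Within the carbon chain there are a C3-C7 bond order of 1.33, a C1-C4 bond order of 1.32 and a C7-C1 bond order of 1.54. Sulfur goes from a charge of 1.91 e on S5 at the reactant end of the path to a charge of 1.54 e on S5 at the transition state. In terms of progress, C3-S5 has made 66% of its change in bond order, and C4-S5 has made 46% of its change in bond order. For the pair, the two breaking bonds have made 56% of their change in bond order on average, and the calculation reports a synchronicity of 0.82 at the transition state. As to where the saddle point lies on the path, the blind forecast that the transition state would be central holds: this is a central transition state.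

The energy remains, and its convention is stated once: what follows is enthalpy at ωB97M-V/def2-TZVP on geometries from B3LYP-D3(BJ)/def2-SVP in the gas phase wherever nothing else is named, with each barrier counted from the minimum at the reactant end of the path. The separation into diene and sulfur dioxide comes with a reaction energy of 10.9 kcal/mol in enthalpy between the minima at the two ends of the path at ωB97M-V/def2-TZVP//B3LYP-D3(BJ)/def2-SVP in the gas phase. Reaching the saddle point from the ring costs a 29.7 kcal/mol barrier in enthalpy above the minimum at the reactant end of the path at ωB97M-V/def2-TZVP//B3LYP-D3(BJ)/def2-SVP in the gas phase. Regarding that height, the blind forecast of 29.0 kcal/mol for the barrier in enthalpy above the minimum at the reactant end of the path at ωB97M-V/def2-TZVP//B3LYP-D3(BJ)/def2-SVP in the gas phase came out 0.7 kcal/mol too low, which counts as a hit.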